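What sits on the reacting atoms? In `[N-:8]=[N+:2]=[N:1]c1ccccc1Cl`, N1 carries a benzene ring with a chlorine on the neighbouring ring carbon, N2 is the middle nitrogen and N8 is the terminal one. In `C/[CH:5]=[CH:3]/[N+](=O)[O-]`, C3 bears the nitro group and C5 bears the methyl group, and the two groups stand trans across the double bond. The step as drawn is `Clc1ccccc1[N:1]=[N+:2]=[N-:8].C/[CH:5]=[CH:3]/[N+](=O)[O-]>>C[C@@H:5]1[N:8]=[N:2][N:1](c2ccccc2Cl)[C@H:3]1[N+](=O)[O-]`.

As drawn, from left to right, this step is a 1,3-dipolar cycloaddition of an azide to an alkene.

Which bonds change? N1-C3 forms and N8-C5 forms, and these two new bonds close a ring of five atoms in the product. C3-C5 drops to a single bond, and N1-N2 drops to a single bond.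

How high should the barrier be, judging from the structures alone? The forecaster reasoned that the nitro group would lower the empty orbital of the alkene and narrow its gap to the filled orbital of the azide. The methyl group on C5 should slow the step slightly. The forecaster reasoned that the ortho chlorine would make the azide somewhat less nucleophilic. From that balance of effects, a single figure for the climb would follow.

And how much energy should the step release? The forecaster reasoned that two pi bonds would be traded for two sigma bonds in a new ring. It thought that delocalization in the azide and conjugation in the alkene would be lost along the way. The forecaster expected the reaction to release a great deal of energy on balance.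

Where does the climb come out? Throughout, unless something else is named, barriers are counted from the separated molecules and given in electronic energy, in the gas phase, at ωB97M-V/def2-TZVP//B3LYP-D3(BJ)/def2-SVP. For this saddle point the calculation gives a barrier that comes to 16.4 kcal/mol in electronic energy above the separated molecules at ωB97M-V/def2-TZVP//B3LYP-D3(BJ)/def2-SVP in the gas phase. Concerning the height of the climb, the blind forecast of 17.0 kcal/mol for the barrier in electronic energy above the separated molecules at ωB97M-V/def2-TZVP//B3LYP-D3(BJ)/def2-SVP in the gas phase turned out 0.6 kcal/mol too high, which counts as a hit.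

What do other levels make of the same structures? On the geometries optimised at B3LYP-D3(BJ)/def2-SVP, the saddle point's and those of the minima on both sides, the barrier in electronic energy above the separated molecules in the gas phase comes to 10.9 kcal/mol at B3LYP-D3(BJ)/def2-SVP, 10.6 kcal/mol at PBE0-D3(BJ)/def2-SVP, 14.9 kcal/mol at ωB97X-D/def2-SVP, 19.2 kcal/mol at ωB97X-D/def2-TZVP and 16.4 kcal/mol at ωB97M-V/def2-TZVP.

How far does each level stand from the one that made the geometries? Set against B3LYP-D3(BJ)/def2-SVP, PBE0-D3(BJ)/def2-SVP//B3LYP-D3(BJ)/def2-SVP moves the barrier, counted from the separated molecules, by 0.3 kcal/mol: the two values count as about the same; both barriers are in electronic energy in the gas phase. In the next comparison, set against B3LYP-D3(BJ)/def2-SVP, ωB97X-D/def2-SVP//B3LYP-D3(BJ)/def2-SVP raises the barrier, counted from the separated molecules, by 4.0 kcal/mol; both barriers are in electronic energy in the gas phase. Finally, set against B3LYP-D3(BJ)/def2-SVP, ωB97X-D/def2-TZVP//B3LYP-D3(BJ)/def2-SVP raises the barrier, counted from the separated molecules, by 8.3 kcal/mol; both barriers are in electronic energy in the gas phase.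

Where does the step lead? The path ends with a reaction energy of -27.7 kcal/mol in electronic energy between the minima at the two ends of the path at ωB97M-V/def2-TZVP//B3LYP-D3(BJ)/def2-SVP in the gas phase. The calculation also has a reaction energy of -19.7 kcal/mol in electronic energy between the minima at the two ends of the path at B3LYP-D3(BJ)/def2-SVP in the gas phase. The molecules themselves show a reaction energy of -34.2 kcal/mol in electronic energy between the separate, relaxed molecules of the two sides at ωB97M-V/def2-TZVP//B3LYP-D3(BJ)/def2-SVP in the gas phase. The blind forecast of -33.0 kcal/mol for the reaction energy in electronic energy between the separate, relaxed molecules of the two sides at ωB97M-V/def2-TZVP//B3LYP-D3(BJ)/def2-SVP in the gas phase turned out 1.2 kcal/mol too high, which counts as a hit.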